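Question: how does the carboxyl group of `N[CH:3]([N:1]=[O:9])[C:8](=O)O` move from carbon to nitrogen to give `N/C=[N+](\[O-])C(=O)O`, where on the path does the transition state lie, and how high is the barrier?

Start with the drawn structures. In the reactant C3 is a saturated carbon that carries four things: one hydrogen, an amino group, the nitroso nitrogen N1 and the carboxyl carbon C8. N1 is doubly bonded to O9. In the product C8 sits on N1, which bears a formal positive charge, and O9 bears a formal negative charge. The amino group and the hydrogen remain on C3. Four bonds are involved. C8-N1 forms. C3-C8 breaks. C3-N1 rises to a double bond. N1-O9 drops to a single bond. C3, N1 and C8 are the three reacting atoms, so the transition state holds a ring of three atoms with C8 as the migrating corner.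

What would one expect from these structures alone? The forecaster reasoned that the lone pair on N1 would attack the carbonyl carbon C8. It reasoned that the amino lone pair would then push toward C3 and help C3 let go of C8. The forecaster therefore expected the new bond to nitrogen to develop while the old bond to carbon was still largely intact, and it expected the cleavage to come as a second phase of the same path. The forecaster pictured C8 bridging the two centres at the saddle, so the saddle should lie near the middle of the change. The forecaster thought that the three-membered arrangement and the stretching of the old bond would be costly, and it thought that the amino group and the product would ease the cost somewhat.

Now the path itself, with two conventions set down. For the energies, what follows is electronic energy at B3LYP-D3(BJ)/def2-SVP in the gas phase wherever nothing else is named, with each barrier counted from the minimum at the reactant end of the path. For the bonds, by bond order is meant the Wiberg bond order in the IAO basis.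

The thing to look at on the way is the position of C8 between its old partner and its new one. Just past the top of the profile, at 48% of the stretch of the path in which the bonds change the electronic energy at B3LYP-D3(BJ)/def2-SVP in the gas phase is 22.9 kcal/mol above the minimum at the reactant end of the path, with C8-N1 at 1.71 Å (bond order 0.59), C3-C8 at 2.00 Å (0.24). Next, look at the end of the stretch, where C8 has settled on nitrogen: at 99% of that stretch the energy is 1.7 kcal/mol, with C8-N1 at 1.45 Å (bond order 0.89), C3-C8 at 2.22 Å (0.05).

Where does the transition state lie? The calculation shows that the transition state comes at 38% of the stretch of the path in which the bonds change. On its position, the blind forecast that the transition state would be central holds: judged by how far the bond changes have come, the transition state is central.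

Which of the two bonds to C8 changes before the other? On the sequence, the forecast that C8-N1 would change before C3-C8 along the path has the numbers leaning against it: the bond orders just past the top of the profile put C3-C8 ahead, though it does not lead by enough on every measure for a firm call. On the shape of the path, the forecast that the path would run in two stages does not hold: the path has a single stage.

How high is the climb? The calculation gives a 25.0 kcal/mol barrier in electronic energy above the minimum at the reactant end of the path at B3LYP-D3(BJ)/def2-SVP in the gas phase. On the same geometries the second method gives a 28.8 kcal/mol barrier in electronic energy above the minimum at the reactant end of the path at ωB97M-V/def2-TZVP//B3LYP-D3(BJ)/def2-SVP in the gas phase. As for the height, the blind forecast of 36.0 kcal/mol for the barrier in electronic energy above the minimum at the reactant end of the path at B3LYP-D3(BJ)/def2-SVP in the gas phase came out 11.0 kcal/mol too high.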